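`C[C:4](=[O:10])[C:2](C1OCCO1)=[C:5]=[O:3].C[CH:8]=[O:1]>>C[C:4]1=[C:2](C2OCCO2)[C:5](=[O:3])[O:1][C@@H:8](C)[O:10]1`

`C[C:4](=[O:10])[C:2](c1ccccn1)=[C:5]=[O:3].C[CH:8]=[O:1]>>C[C:4]1=[C:2](c2ccccn2)[C:5](=[O:3])[O:1][C@H:8](C)[O:10]1`

The two reactions shown share their class: either one, taken from left to right as drawn, is a [4+2] cycloaddition of an alpha-oxoketene with a carbonyl compound to a 1,3-dioxin-4-one.

The single change between the two structures is the group on C2. The 1,3-dioxolan-2-yl member carries a five-membered ring with two oxygens, joined through the carbon between those oxygens. The 2-pyridyl member carries a pyridine ring, joined through the carbon next to its nitrogen.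

On the left-hand side of each reaction stand two molecules. One is the alpha-oxoketene: C2 is double-bonded to the ketene carbon C5, which holds O3, and single-bonded to C4 of an acetyl group, whose oxygen is O10. The other is acetaldehyde, with C8 double-bonded to O1. On the right-hand side stands one molecule with a six-membered ring. The ring runs O10, C4, C2, C5, O1, C8 and back to O10, with a methyl group on C4 and another on C8.

In both members two bonds form: O10-C8 and C5-O1. No bond is lost outright, but O10-C4 drops to a single bond, C2-C5 drops to a single bond, and C8-O1 drops to a single bond, while C4-C2 rises to a double bond.

The changed group sits on C2 on both sides, so it stands on an atom whose bonds change. C2 is next to C5, which takes the new bond to O1. O10-C8 lies further off, beyond C4 and O10.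

Neither the kind of energy nor the medium changes: each number is an electronic reaction energy in the gas phase; both reaction energies are defined alike: the difference between the separate, relaxed molecules of the two sides, with the left-hand side subtracted; two reaction energies within 1.0 kcal/mol of each other are too close to call; otherwise the more negative one is named as the lower; the structures of reactants and products were optimised once, at B3LYP-D3(BJ)/def2-SVP, and both levels use them.

The reaction energies at B3LYP-D3(BJ)/def2-SVP are -34.6 kcal/mol (the 1,3-dioxolan-2-yl member) and -32.7 kcal/mol (the 2-pyridyl member), so that the 1,3-dioxolan-2-yl member lies 1.9 kcal/mol lower.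

Taken at B3LYP-D3(BJ)/def2-TZVP, the reaction energy is -27.2 kcal/mol in the 1,3-dioxolan-2-yl member's case and -24.9 kcal/mol in the 2-pyridyl member's; the 1,3-dioxolan-2-yl member's reaction energy is the lower of the two, by 2.3 kcal/mol.

The difference, the 2-pyridyl member's reaction energy less the 1,3-dioxolan-2-yl member's, is what a formal exchange would cost or give: the 2-pyridyl member's reaction forwards together with the 1,3-dioxolan-2-yl member's backwards.

Between B3LYP-D3(BJ)/def2-SVP and B3LYP-D3(BJ)/def2-TZVP the shifts in reaction energy are +7.4 kcal/mol for the 1,3-dioxolan-2-yl member, +7.8 kcal/mol for the 2-pyridyl member: the difference goes from +1.9 kcal/mol to +2.3 kcal/mol, a change of 0.4 kcal/mol.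

Within the class (828 counted pairs from 470 reactions), a pair's difference changes by a median of 0.5 kcal/mol, against 7.5 kcal/mol for a reaction energy alone, both as sizes; in eight pairs out of ten the change is 1.0 kcal/mol or less; a lower member can be named at B3LYP-D3(BJ)/def2-SVP in 555 pairs: at B3LYP-D3(BJ)/def2-TZVP the same member is lower in 506, the other in none, and the call is too close in 49; this pair was itself counted for the class.

Given a further pair from this class, take the difference at B3LYP-D3(BJ)/def2-TZVP to be its value at B3LYP-D3(BJ)/def2-SVP: within 1.0 kcal/mol of that value eight times out of ten; the ranking is kept in 506 of 555 ranked pairs; a difference changes by 0.5 kcal/mol in the median, a reaction energy on its own shifts by 7.5 kcal/mol: at least twice as much; the 1.0 kcal/mol reflects how the differences scatter, not how accurate either level is.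

Carried over unchanged, this pair's difference would be off by 0.4 kcal/mol, within the 1.0 kcal/mol allowed; the 1,3-dioxolan-2-yl member stays the lower member, at B3LYP-D3(BJ)/def2-SVP and at B3LYP-D3(BJ)/def2-TZVP.

How often such an estimate holds was counted on some computed cases of the class; for further cases it may hold less often.

With the geometries unchanged, a better level, ωB97M-V/def2-TZVP, gives reaction energies of -33.3 kcal/mol for the 1,3-dioxolan-2-yl member and -31.5 kcal/mol for the 2-pyridyl member.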